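`Clc1cccc([CH2:7]/[CH:8]=[CH:10]\[CH:5]=[CH:4]/[CH:2]=[CH2:9])c1>>Clc1cccc(/[CH:7]=[CH:8]/[CH:10]=[CH:5]\[CH:4]=[CH:2]/[CH3:9])c1`

`C1CC([CH2:7]/[CH:8]=[CH:10]\[CH:5]=[CH:4]/[CH:2]=[CH2:9])C1>>C1CC(/[CH:7]=[CH:8]/[CH:10]=[CH:5]\[CH:4]=[CH:2]/[CH3:9])C1`

Each of the two reactions drawn here, read from left to right, is a [1,7]-sigmatropic hydrogen shift.

The 3-chlorophenyl member and the cyclobutyl member share one open chain of seven carbons, running C7, C8, C10, C5, C4, C2, C9. In both, C7 is a saturated carbon carrying H7 and the varied group, and C9 is a terminal methylene carbon. The three double bonds of the chain are C8-C10, C5-C4 and C2-C9, separated by single bonds. H7 passes from one end of the chain to the other: the bond H7-C9 forms and the bond H7-C7 breaks. Along the chain, C7-C8, C10-C5 and C4-C2 each rise to a double bond, while C8-C10, C5-C4 and C2-C9 each drop to a single bond. The one group that differs is bonded directly to C7, the carbon whose bond to H7 breaks. In the 3-chlorophenyl member this group is a benzene ring with chlorine in the meta position to the chain. In the cyclobutyl member it is a saturated ring of four carbons. Each product is again an open-chain triene: C9 ends as a methyl carbon holding the former H7, and the group stays on C7, now a doubly bonded carbon.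

All barriers here are electronic energies in the gas phase; a gap is called only where it is larger than 1.0 kcal/mol; both levels are asked on one set of geometries, optimised at B3LYP-D3(BJ)/def2-SVP; both members' barriers are counted from the reactant at its lowest located minimum. The barriers at B3LYP-D3(BJ)/def2-SVP are 18.2 kcal/mol for the 3-chlorophenyl member and 20.7 kcal/mol for the cyclobutyl member; between the two lies a gap of 2.5 kcal/mol, the 3-chlorophenyl member being the lower. For the 3-chlorophenyl member the barrier at ωB97M-V/def2-TZVP is 25.0 kcal/mol, for the cyclobutyl member it is 26.9 kcal/mol: the 3-chlorophenyl member has the lower one, by 1.9 kcal/mol. From B3LYP-D3(BJ)/def2-SVP to ωB97M-V/def2-TZVP the 3-chlorophenyl member's barrier moves by +6.8 kcal/mol and the cyclobutyl member's by +6.2 kcal/mol; the gap, the cyclobutyl member's barrier less the 3-chlorophenyl member's, goes from +2.5 kcal/mol to +1.9 kcal/mol: a move of 0.6 kcal/mol. Across 164 counted pairs of 66 reactions in this class, 6.2 kcal/mol is the median size of a barrier's move and 0.5 kcal/mol that of a gap's; eight of ten gaps move by 0.8 kcal/mol or less; counted over the 102 pairs whose gap is called at B3LYP-D3(BJ)/def2-SVP: the same order at ωB97M-V/def2-TZVP in 79, the other order in none, too close to call in 23; the count holds this pair too. Should a further pair of this class come up, the gap at ωB97M-V/def2-TZVP is usually found within 0.8 kcal/mol of the gap at B3LYP-D3(BJ)/def2-SVP; a barrier by itself moves by 6.2 kcal/mol in the median, at least twice as far as a gap (0.5 kcal/mol); these numbers leave aside how near either level comes to the truth. The gap of this pair moves by 0.6 kcal/mol, which lies within the 0.8 kcal/mol of eight in ten; the pair's order holds: the 3-chlorophenyl member has the lower barrier at B3LYP-D3(BJ)/def2-SVP and at ωB97M-V/def2-TZVP.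

How often such an estimate holds was counted on some computed cases of the class; for further cases it may hold less often.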